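`C=C[C:6]#[N+:7][O-:8].CC[C:4](C)=[CH2:3]`

I start with the ring. Five atoms take part: C3, C4, O8, N7 and C6. Three of them, C6, N7 and O8, come from one molecule, `C=C[C:6]#[N+:7][O-:8]`. There C6 carries a vinyl group, N7 has the formal positive charge and O8 the formal negative one. The other two, C3 and C4, are the two ends of the double bond in `CC[C:4](C)=[CH2:3]`. C3 is the methylene end. C4 carries a methyl group and an ethyl group.

Now the product, `C=C[C:6]1=[N:7][O:8][C@:4](C)(CC)[CH2:3]1`. I read it atom by atom. C6 is joined to C3. O8 is joined to C4. Two bonds form, then: C6-C3 forms and O8-C4 forms. The drawn ring of the product has five members, and the formal charges are gone. Inside it, C6-N7 drops to a double bond. C3-C4 drops to a single bond. C4 ends up with four different neighbours, a stereocentre.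

That fixes what changes. What is still open? How high is the climb? Where on the path does the top lie? How do the lengths of C6-C3 and O8-C4 stand at the points I visit? Does the path pause anywhere between the two ends?

I need conventions to go on. For the energies, the level is B3LYP-D3(BJ)/def2-SVP in the gas phase and the energies are given in electronic energy, unless something else is named; a barrier is counted from the complex of the two partners. For the bonds, the bond orders are of Wiberg's kind, in the IAO basis and the charges are IAO charges.

I take the reactant end. I look at the two gaps that have to close, carbon to carbon and oxygen to carbon, and at the energy there. In the calculation, 1% into the stretch of the path in which the bonds change, the electronic energy at B3LYP-D3(BJ)/def2-SVP in the gas phase stands at 8.8 kcal/mol above the complex of the two partners; C6-C3 is 2.58 Å long (bond order 0.06), O8-C4 is 2.66 Å long (0.04).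

Next question: how the path is built. I commit to what the computed path says: the path runs in one stage. I have one saddle point to locate.

Where is it? On the same scale of the path, the transition state lies at 27% of the stretch of the path in which the bonds change. As for its character, judged by how far the bond changes have come, the transition state is early.

Then the two new bonds, each by its own mark. For the carbon-carbon bond, C6-C3 reaches half of its change at 40% of the stretch of the path in which the bonds change. For the oxygen-carbon bond, O8-C4 reaches half of its change at 56% of that stretch.

I move on, past the top, toward the product side. The things to read are the same: the two lengths, the two bond orders, and where the energy stands against the starting complex. The optimised path has this: 75% into the stretch of the path in which the bonds change, the electronic energy at B3LYP-D3(BJ)/def2-SVP in the gas phase stands at 16.5 kcal/mol below the complex of the two partners; C6-C3 is 1.61 Å long (bond order 0.92), O8-C4 is 1.99 Å long (0.60).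

The ring atoms are placed, and the height question remains. I ask it at the saddle point itself. The climb along this path comes out as a barrier of 13.6 kcal/mol in electronic energy above the complex of the two partners at B3LYP-D3(BJ)/def2-SVP in the gas phase. A second energy evaluation on the same geometry yields a barrier of 16.5 kcal/mol in electronic energy above the complex of the two partners at ωB97M-V/def2-TZVP//B3LYP-D3(BJ)/def2-SVP in the gas phase.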